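`C[C:8](=[O:5])[SiH2:6]c1ccccc1F`

Si6-O5 has to be made and Si6-C8 has to be broken in `C[C:8](=[O:5])[SiH2:6]c1ccccc1F>>C[C:8][O:5][SiH2:6]c1ccccc1F`. The step drawn here, read from left to right, is a 1,2-shift of silicon from carbon to oxygen in an acylsilane. The reactant `C[C:8](=[O:5])[SiH2:6]c1ccccc1F` is a neutral molecule, with every atom drawn uncharged. Its carbonyl carbon, C8, has three partners: a methyl group, O5 through a double bond, and Si6 through a single bond. O5 is terminal, bonded to C8 alone. Si6 carries four substituents: C8, two hydrogens and one carbon of a six-membered benzene ring. That ring bears a single fluorine, on the ring carbon next to the one bonded to silicon, so the fluorine stands ortho to Si6. The ring, the fluorine and the methyl group carry no reacting label, and the drawing changes none of their bonds; the two silicon-hydrogen bonds also stay as drawn. Si6 and O5 are both attached to C8 in the reactant, so the two atoms that become bonded are separated by that one carbon. In the product `C[C:8][O:5][SiH2:6]c1ccccc1F`, the new Si6-O5 bond joins silicon to oxygen, and C8-O5 drops to a single bond. O5 now bears C8 and Si6. Si6 has O5 in the place of C8, beside its two hydrogens and the ring. C8 bears the methyl group and O5 alone and is drawn as a neutral carbene carbon. On geometries from B3LYP-D3(BJ)/def2-SVP throughout: electronic energies in the gas phase, with barriers from the reactant at its lowest located minimum. At B3LYP-D3(BJ)/def2-SVP this step's barrier is 37.7 kcal/mol, at B3LYP-D3(BJ)/def2-TZVP 34.2 kcal/mol: a move by -3.5 kcal/mol. The class's own record, 77 steps computed alike: a median move of -3.6 kcal/mol, eight of ten from -4.1 kcal/mol to -3.2 kcal/mol: this step lies inside that span. For a next step of this class computed alike: add the class's median to the barrier at B3LYP-D3(BJ)/def2-SVP and allow for 0.5 kcal/mol: in eight of ten or more of these steps the sum lay that near the barrier at B3LYP-D3(BJ)/def2-TZVP. This step's own sum, 34.1 kcal/mol, misses its barrier at B3LYP-D3(BJ)/def2-TZVP by 0.1 kcal/mol: within the allowance; with nothing added the two barriers lie 3.5 kcal/mol apart; this step is itself among the 77 steps counted.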